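`C/[CH:8]=[CH:3]/[CH-:2][N+:6]#[C:5]c1ccco1`

Start with what sits where. C5 carries a furan ring, attached through the ring carbon next to the oxygen, and its other neighbour is N6. C8, at the other end of the chain, carries a methyl group and one hydrogen and is double-bonded to C3. C2 lies between C3 and N6; it carries one hydrogen and the formal minus charge. N6 has the formal plus charge and a triple bond to C5. So the chain runs C8, C3, C2, N6, C5, and both of its ends bear a substituent: the methyl group on one, the furan ring on the other.

The step as drawn: `C/[CH:8]=[CH:3]/[CH-:2][N+:6]#[C:5]c1ccco1>>C[C@@H:8]1[CH:3]=[CH:2][N:6]=[C:5]1c1ccco1`.

As drawn, from left to right, this step is a 1,5-electrocyclisation of a C-vinyl nitrile ylide.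

The product ring has five atoms, one of them nitrogen. In the drawn product both formal charges are gone, and C8 is a stereocentre with the methyl group still on it. C5 still holds the furan ring, and the drawing leaves that ring untouched. C5-C8 forms. C3-C8 drops to a single bond, C5-N6 drops to a double bond, and C2-C3 rises to a double bond.

Still open from the drawing: where the transition state lies, how high the barrier comes out, and how far the bond change has got at that point.

Conventions for these notes: the level is B3LYP-D3(BJ)/def2-SVP in the gas phase, the energies are given in electronic energy and a barrier is counted from the minimum at the reactant end of the path, unless something else is named. The bond orders are of Wiberg's kind, in the IAO basis. Along the path the bonds change in one stage.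

Now follow the pair that has to bond, C5 and C8. In the calculation, once 25% of the stretch of the path in which the bonds change lies behind, the electronic energy at B3LYP-D3(BJ)/def2-SVP in the gas phase has come to 10.7 kcal/mol above the minimum at the reactant end of the path; C5-C8 measures 2.55 Å (bond order 0.22).

Where does the transition state lie? The transition state lies at 36% of the stretch of the path in which the bonds change.

How high does the path stand there? The calculation finds a barrier that comes to 11.3 kcal/mol in electronic energy above the minimum at the reactant end of the path at B3LYP-D3(BJ)/def2-SVP in the gas phase. Right beside it stands a barrier that comes to 8.4 kcal/mol in electronic energy above the minimum at the reactant end of the path at ωB97M-V/def2-TZVP//B3LYP-D3(BJ)/def2-SVP in the gas phase.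

How far has the bond change come at that point? Judged by how far the bond change has come at the transition state, 25% (under 40% early, over 60% late), the transition state is early; the per cent of the stretch says where it lies on the way, which is another measure.

Where on the stretch does C5-C8 pass the midpoint of its change? C5-C8 reaches half of its change at 54% of the stretch of the path in which the bonds change.

Then look at C5-C8 again, at the tail of the stretch. Along the computed path, once 97% of the stretch of the path in which the bonds change lies behind, the electronic energy at B3LYP-D3(BJ)/def2-SVP in the gas phase has come to 14.9 kcal/mol below the minimum at the reactant end of the path; C5-C8 measures 1.66 Å (bond order 0.93).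

At 97% of that stretch the path is not yet at its end: the energy there lies 24.5 kcal/mol above the minimum at the product end of the path. The step as a whole comes out with a -39.4 kcal/mol reaction energy in electronic energy between the minima at the two ends of the path at B3LYP-D3(BJ)/def2-SVP in the gas phase. This step's reaction energy is better taken from ωB97M-V/def2-TZVP, which on the same geometries gives -48.0 kcal/mol.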